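`C=C1CC[C@H](O)[C@@]2(C)CC[C@H]([C:6](C(C)C)=[O:1])[C@@H]12.[RuH:5]<-1<-2<-3<-4<-5<-6([N](S(c7ccc(cc7)C)(=O)=O)CC[NH2:4]6)<-[cH]6[cH]1[cH]2[cH]3[cH]5[cH]46`

Look first at the groups next to Ru5 in this drawing: `C=C1CC[C@H](O)[C@@]2(C)CC[C@H]([C:6](C(C)C)=[O:1])[C@@H]12.[RuH:5]<-1<-2<-3<-4<-5<-6([N](S(c7ccc(cc7)C)(=O)=O)CC[NH2:4]6)<-[cH]6[cH]1[cH]2[cH]3[cH]5[cH]46>>C=C1CC[C@H](O)[C@@]2(C)CC[C@H]([C@H:6](C(C)C)[OH:1])[C@@H]12.[Ru:5]<-1<-2<-3<-4<-56(<-[cH]7[cH]1[cH]2[cH]5[cH]4[cH]73)[NH:4]CC[N]6S(c1ccc(C)cc1)(=O)=O`. The ligands of Ru5 at the start include benzene and a tosylated ethylenediamine, and H5 sits on Ru5 as the hydride, with H4 on the amine nitrogen N4. The partner is a ketone: C6 carries O1, an isopropyl group and a carbon of a five-membered ring, which is fused to a six-membered ring bearing a hydroxyl group and an exocyclic methylene group. What happens to this pair? As drawn, the step is a transfer of two hydrogens, one from ruthenium and one from nitrogen, to a carbonyl group. As drawn, C6-H5 and O1-H4 form, and Ru5-H5 and N4-H4 break. This is a single step of the cycle, from a complex taken as formed. The two drawn molecules form a single complex at the start and at the end. OrbMol v2 (a neural network potential) produced both energies and geometries. Keep the drawing in front of you as you follow the forecast.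

The forecaster was given the structures, the type of step, the method and a remark on the start, but no number. The forecaster saw a saturated metal and reasoned that the ketone could approach in a six-membered arrangement, with H5 going to C6 while O1 took H4 from N4. It expected hydride delivery to lead, the ruthenium-hydrogen bond being polar and C6 electrophilic, and the proton to lag, with O1 hydrogen-bonded to H4 throughout. It judged the hydride moderately reactive, the neutral benzene ring being a modest donor and the sulfonyl group reducing the basicity of the neighbouring nitrogen. It reasoned that the isopropyl group and the branched ring carbon would hamper the approach of C6 and strain contact with the benzene ring, raising the barrier somewhat above that of a simple ketone. It expected the amido product to lie mildly uphill, the metal losing its saturation, with some recovery if the alcohol stayed hydrogen-bonded to N4. Given that uphill step, it judged the saddle point somewhat late for hydride transfer, with Ru5-H5 stretched modestly from its resting length.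

Now turn to the calculation. OrbMol v2 approximates ωB97M-V/def2-TZVPD; a small network trained at that level on like steps corrected the electronic energies. What does the climb cost you? Counting starts at the first minimum, with gas-phase electronic energy. The path passes over a saddle point 21.1 kcal/mol above the start. Only one starting conformer and arrangement of the partners was followed. The step ends 3.3 kcal/mol above its start, and from the finish you face an activation barrier of 17.8 kcal/mol for the way back. The electronic energies hold no zero-point energy, while a hydrogen moves in this step.

What does the saddle point look like? C6-H5 is 1.22 Å at the top, and at the top Ru5-H5 is 1.91 Å. N4-H4 is 1.21 Å at the top, and at the top O1-H4 is 1.30 Å. At the top O1-C6 stands at 1.33 Å, and at the top Ru5-N4 reads 2.08 Å. The angle Ru5-H5-C6 measures 156° at the top, and at the top the angle N4-H4-O1 comes to 167°. The hydride still bridges metal and carbon at the saddle point, nearer to carbon, while the proton is on the move. A stop on the way, at an ion pair in which only the hydride has moved, is not ruled out by this method, and it would mean a second saddle point. No bond lengths are given for the start and the end, as too few were checked.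

Now set the forecast beside these results. How did its geometry fare? The guess for C6-H5 in the transition state, 1.55 Å, turned out 0.33 Å too long, and the guess for Ru5-H5 at the transition state, 1.74 Å, came out 0.17 Å too short. And its energies? The guess of 12.0 kcal/mol for the barrier lay 9.1 kcal/mol too low, and on the end minus the start the forecaster offered 5.0 kcal/mol, which is 1.7 kcal/mol too high.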